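`CC(=O)[CH:6]=[N+:9]=[N-:5].COC[CH:1]=[S:8]`

Two bonds have to be made, C6-S8 and N5-C1, in the reaction `CC(=O)[CH:6]=[N+:9]=[N-:5].COC[CH:1]=[S:8]>>COC[C@@H:1]1[N:5]=[N:9][C@@H:6](C(C)=O)[S:8]1`. The step drawn here, read from left to right, is a 1,3-dipolar cycloaddition of a diazo compound to a thiocarbonyl group. The diazo partner, `CC(=O)[CH:6]=[N+:9]=[N-:5]`, is a chain of three atoms, C6, N9 and N5, with a plus charge drawn on N9 and a minus charge on N5. C6 carries one hydrogen and an acetyl group. The thiocarbonyl partner, `COC[CH:1]=[S:8]`, is a thioaldehyde: C1 is double-bonded to S8 and carries one hydrogen and a methoxymethyl group. C6-N9 drops to a single bond, and S8-C1 drops to a single bond. At the transition state the reacting atoms form a ring of five atoms, and the acetyl carbonyl group on C6 is s-cis, with its oxygen on the same side of its bond to C6 as the double bond C6-N9. The product, `COC[C@@H:1]1[N:5]=[N:9][C@@H:6](C(C)=O)[S:8]1`, is a new five-membered ring of S8, C1, N5, N9 and C6, with a double bond between N5 and N9 and no formal charges. C1 now bears its hydrogen, its methoxymethyl group, S8 and N5, and C6 bears its hydrogen, its acetyl group, S8 and N9; the drawing gives each of these two carbons a defined configuration. One level throughout, B3LYP-D3(BJ)/def2-SVP, geometries and harmonic frequencies included; 298.15 K, ideal gases at 1 atm each; in this class two molecules meet at the saddle point; each barrier is taken from the separated molecules. To the electronic barrier are added the changes in zero-point energy and thermal enthalpy and the entropy term, which is minus the temperature times the change in entropy. The electronic barrier of this step, 3.0 kcal/mol, becomes 17.3 kcal/mol in free energy: the correction amounts to +14.3 kcal/mol. At the saddle point the two partners travel and tumble as one body; the free motion that is lost shows in the entropy term, +13.4 kcal/mol by itself. +14.4 kcal/mol is the median correction over 44 of the class's steps, and +13.7 kcal/mol to +14.9 kcal/mol holds four in five of them; the step told here lies inside that range. With only the electronic barrier of a further step in hand: add 14.4 kcal/mol, keep 0.7 kcal/mol as margin; at least four of five counted steps lay inside. Here: 17.4 kcal/mol by the sum, 17.3 kcal/mol by the calculation: 0.1 kcal/mol apart, inside the margin.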